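The bonds to make in `Br/[CH:1]=[CH:7]/[CH:4]=[CH2:8].O=C1NC(=O)[CH:5]=[CH:2]1>>O=C1NC(=O)[C@@H:5]2[C@@H:1](Br)[CH:7]=[CH:4][CH2:8][C@H:2]12` are C8-C2 and C1-C5. As drawn, no bond breaks outright; everything else is a change of bond order. Reading the left side: the diene `[CH2:8]=[CH:4]/[CH:7]=[CH:1]/Br` has its double bonds at C7-C1 and C8-C4, with C4-C7 as the single bond between them, bromine on C1 and a methylene end at C8. The dienophile `O=C1[CH:2]=[CH:5]C(=O)N1` has its double bond at C2-C5, inside a five-membered ring that also holds two carbonyl groups and the ring nitrogen. Now the right side, `O=C1NC(=O)[C@H:2]2[CH2:8][CH:4]=[CH:7][C@H:1](Br)[C@@H:5]12`. C4-C7 rises to a double bond. C8-C4 drops to a single bond, C7-C1 drops to a single bond, and C2-C5 drops to a single bond. The new six-membered ring runs through C1, C7, C4, C8, C2 and C5, and it shares C2-C5 with the five-membered ring. Bromine stays on C1. As drawn, from left to right, this step is a Diels-Alder reaction.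

Note to self on the structures: the saddle point and the minima on both sides were optimised at B3LYP-D3(BJ)/def2-SVP, and every other level here is a single point on those geometries. The transition state is exo, and its reacting atoms form a ring of six atoms. What is open? How high is this saddle point at the level of its own geometry? How far does the barrier differ at each other level? And what happens to the reaction energy?

For the convention, what follows is electronic energy at B3LYP-D3(BJ)/def2-SVP in the gas phase, with each barrier counted from the separated molecules, wherever nothing else is named. Shifts first, one level at a time. Taking a change of basis set to begin with, from B3LYP-D3(BJ)/def2-SVP to B3LYP-D3(BJ)/6-31G(d)//B3LYP-D3(BJ)/def2-SVP the barrier, counted from the separated molecules, moves by 0.2 kcal/mol: the two values count as about the same; both barriers are in electronic energy in the gas phase. Next comes a change of functional on that basis set: from B3LYP-D3(BJ)/def2-SVP to M06-2X/6-31G(d)//B3LYP-D3(BJ)/def2-SVP the barrier, counted from the separated molecules, rises by 2.9 kcal/mol; both barriers are in electronic energy in the gas phase. Keeping that functional and changing the basis set, from B3LYP-D3(BJ)/def2-SVP to M06-2X/def2-TZVP//B3LYP-D3(BJ)/def2-SVP the barrier, counted from the separated molecules, rises by 6.0 kcal/mol; both barriers are in electronic energy in the gas phase. The last level in the set brings in another functional, and for this saddle point from B3LYP-D3(BJ)/def2-SVP to PBE0-D3(BJ)/def2-TZVP//B3LYP-D3(BJ)/def2-SVP the barrier, counted from the separated molecules, rises by 1.3 kcal/mol; both barriers are in electronic energy in the gas phase.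

Now the barriers themselves, same order of levels, the geometry's own level at the head: one set of structures, the saddle point and the minima on both sides as optimised at B3LYP-D3(BJ)/def2-SVP, gives a barrier in electronic energy above the separated molecules in the gas phase of 9.5 kcal/mol at B3LYP-D3(BJ)/def2-SVP, 9.3 kcal/mol at B3LYP-D3(BJ)/6-31G(d), 12.4 kcal/mol at M06-2X/6-31G(d), 15.5 kcal/mol at M06-2X/def2-TZVP and 10.8 kcal/mol at PBE0-D3(BJ)/def2-TZVP.

Then the far end of the path, the product against the two reactants. Start with a -51.2 kcal/mol reaction energy between the separate, relaxed molecules of the two sides, in electronic energy at B3LYP-D3(BJ)/def2-SVP in the gas phase. Beside it I write down a -50.8 kcal/mol reaction energy between the separate, relaxed molecules of the two sides, in electronic energy at B3LYP-D3(BJ)/6-31G(d)//B3LYP-D3(BJ)/def2-SVP in the gas phase. The next entry in my notes is a -55.2 kcal/mol reaction energy between the separate, relaxed molecules of the two sides, in electronic energy at M06-2X/6-31G(d)//B3LYP-D3(BJ)/def2-SVP in the gas phase. Then comes a -48.6 kcal/mol reaction energy between the separate, relaxed molecules of the two sides, in electronic energy at M06-2X/def2-TZVP//B3LYP-D3(BJ)/def2-SVP in the gas phase. The list closes with a -53.4 kcal/mol reaction energy between the separate, relaxed molecules of the two sides, in electronic energy at PBE0-D3(BJ)/def2-TZVP//B3LYP-D3(BJ)/def2-SVP in the gas phase.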